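Bonds to account for in `O=C(c1ccco1)[CH:1]=[CH2:3].FC(F)(F)[C:2](=[O:4])[O:8][OH:7]>>O=C(c1ccco1)[C@H:1]1[CH2:3][O:7]1.FC(F)(F)[C:2]([OH:4])=[O:8]`: C3-O7, C1-O7 and H7-O4 form, while O7-H7 and O7-O8 break. Reading the atoms one at a time, O7 loses both of its old bonds and gains two new ones, to C1 and C3, so C1, C3 and O7 make up a three-membered ring in `O=C(c1ccco1)[C@H:1]1[CH2:3][O:7]1`. H7 is handed over to O4, the atom that starts out as the carbonyl oxygen of `[O:4]=[C:2]([O:8][OH:7])C(F)(F)F`. C3-C1 drops to a single bond. On the other side, O8-C2 rises to a double bond and C2-O4 drops to a single bond, so O4 and O8 swap roles on the way to `O=C(O)C(F)(F)F`. Worth remembering that swap.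

The step drawn here, read from left to right, is an epoxidation of an alkene by a peracid (the Prilezhaev reaction).

Where the geometries come from: the saddle point and the minima on both sides were optimised at B3LYP-D3(BJ)/def2-SVP in the gas phase, and every other level in these notes is a single point on those geometries. The saddle point has the s-cis shape, meaning the non-reacting carbonyl group on C1 has its oxygen on the same side of its bond to C1 as the double bond C3-C1.

Open questions for the energies: how high is the barrier, how much energy does the whole step release, and how far do these numbers differ from one level to the next?

For these notes, read every energy as electronic energy at B3LYP-D3(BJ)/def2-SVP in the gas phase unless the sentence names something else, and every barrier as measured from the separated molecules. Start with the geometry's own level, where the calculation gives a 10.1 kcal/mol barrier in electronic energy above the separated molecules at B3LYP-D3(BJ)/def2-SVP in the gas phase. For the whole step, the same level has a reaction energy in electronic energy between the separate, relaxed molecules of the two sides at B3LYP-D3(BJ)/def2-SVP in the gas phase that comes to -47.6 kcal/mol.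

Now the single points, one level at a time, beginning with M06-2X/6-31G(d). The barrier comes out as a 23.2 kcal/mol barrier in electronic energy above the separated molecules at M06-2X/6-31G(d)//B3LYP-D3(BJ)/def2-SVP in the gas phase. The overall step here shows a reaction energy in electronic energy between the separate, relaxed molecules of the two sides at M06-2X/6-31G(d)//B3LYP-D3(BJ)/def2-SVP in the gas phase that comes to -54.0 kcal/mol. Against the geometry's own level, going from B3LYP-D3(BJ)/def2-SVP to M06-2X/6-31G(d)//B3LYP-D3(BJ)/def2-SVP, in electronic energy in the gas phase, raises the barrier, counted from the separated molecules, by 13.1 kcal/mol.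

The other single point is ωB97X-D/6-311+G(d,p). Its barrier is a 17.8 kcal/mol barrier in electronic energy above the separated molecules at ωB97X-D/6-311+G(d,p)//B3LYP-D3(BJ)/def2-SVP in the gas phase. For the overall step, the entry to note down is a reaction energy in electronic energy between the separate, relaxed molecules of the two sides at ωB97X-D/6-311+G(d,p)//B3LYP-D3(BJ)/def2-SVP in the gas phase that comes to -52.8 kcal/mol. Set against the geometry's own level once more, going from B3LYP-D3(BJ)/def2-SVP to ωB97X-D/6-311+G(d,p)//B3LYP-D3(BJ)/def2-SVP, in electronic energy in the gas phase, raises the barrier, counted from the separated molecules, by 7.7 kcal/mol.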